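`C[C:4](=C\O)/[C:8]([OH:2])=[CH:1]\N`

Which bonds have to be made and broken among C1, C4 and C8, and what happens at O2? You read the answer off the reaction as drawn: `C[C:4](=C\O)/[C:8]([OH:2])=[CH:1]\N>>[H]/[O+:2]=[C-:8]\[CH:1](N)/[C:4](C)=C/O`. A carbon-carbon bond forms, a carbon-carbon bond breaks, a carbon-oxygen single bond becomes a double bond and a carbon-carbon double bond becomes a single bond: this step and the other members of its class, steps that start from one molecule, taken from a public data set and computed anew, share this pattern of bonds. Of a structure only the changing bonds, and which of them have an atom in common, decide on membership; 10 non-hydrogen atoms is the largest member's size.

Start with the molecule on the left. What is it? It is an open chain of four carbons with two carbon-carbon double bonds, and it has no ring. Look at the middle pair, C4 and C8, joined by a single bond. C4 carries a methyl group and a double bond to a carbon that bears a hydroxyl group. C8 carries O2 as a second hydroxyl group and a double bond to C1. C1 stands at the end of the chain, with one hydrogen and an amino group. Now take the changes bond by bond. C4-C1 forms. C8-C4 breaks. C8-C1 drops to a single bond, and C8-O2 rises to a double bond. What is new in the product? C1 has four single bonds, to its hydrogen, the amino nitrogen, C4 and C8. C8 has two neighbours, C1 and O2, and carries a formal negative charge, while O2, with its hydrogen, carries a formal positive charge. And between the two ends of the path? At the saddle point C1, C4 and C8 form a ring of three, and O2 lies outside it.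

B3LYP-D3(BJ)/def2-SVP for energies, geometries and harmonic frequencies alike, an ideal gas at 298.15 K and 1 atm; in this class one molecule passes through the saddle point, and barriers count from the minimum at the reactant end of the path. To the electronic barrier are added the changes in zero-point energy and thermal enthalpy and the entropy term, which is minus the temperature times the change in entropy. -1.2 kcal/mol: that is the correction of this step, whose barrier is 66.6 kcal/mol in electronic energy and 65.4 kcal/mol in free energy. 65 steps counted for the class: a median correction of -1.3 kcal/mol, four in five between -2.2 kcal/mol and -0.6 kcal/mol; this step's correction lies inside that range. A margin of 0.9 kcal/mol around the electronic barrier less 1.3 kcal/mol took in at least four in five of these steps: keep it for a further step. Applied here the rule yields 65.3 kcal/mol, the calculation 65.4 kcal/mol; that leaves 0.1 kcal/mol, which is inside the margin.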